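What sits on the reacting atoms? The reaction as drawn is `c1cncc([C@H:3]2[CH:1]=[CH:6][O:8]2)c1>>c1cncc(/[CH:3]=[CH:1]\[CH:6]=[O:8])c1`. On the left, C3 carries a hydrogen and a pyridine ring, and it is bonded to C1 and O8. C1 and C6 each carry a hydrogen and share a double bond, and O8 links C6 back to C3. C3, C1, C6 and O8 make up a ring of four atoms. On the right that ring is open, the pyridine ring still stands on C3, and C6 belongs to an aldehyde group. What must change to get there can be read off the drawings. One bond breaks, O8-C3. O8-C6 rises to a double bond, C1-C3 rises to a double bond, and C6-C1 drops to a single bond. As drawn, from left to right, this step is a four-electron ring opening of a 2H-oxete.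

What has to be known next? A barrier quoted alone leaves open the level behind it, so the sceptic asks for that before any number. The saddle point and the minima on both sides were optimised at B3LYP-D3(BJ)/def2-SVP, and each other level named below is a single point on those geometries. How far does the barrier differ from level to level on these same structures? And how far does the reaction energy differ? The level is B3LYP-D3(BJ)/def2-SVP in the gas phase and the energies are given in electronic energy, unless something else is named; a barrier is counted from the reactant at its lowest located minimum.

Take the shifts before the barriers. What does a change of level do here? In electronic energy in the gas phase, the change from B3LYP-D3(BJ)/def2-SVP to M06-2X/6-31G(d)//B3LYP-D3(BJ)/def2-SVP raises the barrier, counted from the reactant at its lowest located minimum, by 8.9 kcal/mol. Next, in electronic energy in the gas phase, the change from B3LYP-D3(BJ)/def2-SVP to M06-2X/6-311+G(d,p)//B3LYP-D3(BJ)/def2-SVP raises the barrier, counted from the reactant at its lowest located minimum, by 7.9 kcal/mol. A third change has the same starting point: in electronic energy in the gas phase, the change from B3LYP-D3(BJ)/def2-SVP to M06-2X/def2-TZVP//B3LYP-D3(BJ)/def2-SVP raises the barrier, counted from the reactant at its lowest located minimum, by 8.1 kcal/mol. One more level remains to be asked about, and for this one, in electronic energy in the gas phase, the change from B3LYP-D3(BJ)/def2-SVP to PBE0-D3(BJ)/def2-TZVP//B3LYP-D3(BJ)/def2-SVP raises the barrier, counted from the reactant at its lowest located minimum, by 3.3 kcal/mol.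

Shifts are differences, and the sceptic still wants the values they connect. What are the barriers themselves? The calculation gives a 24.3 kcal/mol barrier in electronic energy above the reactant at its lowest located minimum at B3LYP-D3(BJ)/def2-SVP in the gas phase. In the same order of levels, the next value is a 33.2 kcal/mol barrier in electronic energy above the reactant at its lowest located minimum at M06-2X/6-31G(d)//B3LYP-D3(BJ)/def2-SVP in the gas phase. Then comes a 32.2 kcal/mol barrier in electronic energy above the reactant at its lowest located minimum at M06-2X/6-311+G(d,p)//B3LYP-D3(BJ)/def2-SVP in the gas phase. The step also has a 32.4 kcal/mol barrier in electronic energy above the reactant at its lowest located minimum at M06-2X/def2-TZVP//B3LYP-D3(BJ)/def2-SVP in the gas phase. The list closes with a 27.6 kcal/mol barrier in electronic energy above the reactant at its lowest located minimum at PBE0-D3(BJ)/def2-TZVP//B3LYP-D3(BJ)/def2-SVP in the gas phase.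

That leaves the two ends of the step, the closed ring and the open chain. What separates them energetically? At the geometry's own level there is a reaction energy in electronic energy between the separate, relaxed molecules of the two sides at B3LYP-D3(BJ)/def2-SVP in the gas phase that comes to -31.0 kcal/mol. The next entry is a reaction energy in electronic energy between the separate, relaxed molecules of the two sides at M06-2X/6-31G(d)//B3LYP-D3(BJ)/def2-SVP in the gas phase that comes to -23.6 kcal/mol. Then comes a reaction energy in electronic energy between the separate, relaxed molecules of the two sides at M06-2X/6-311+G(d,p)//B3LYP-D3(BJ)/def2-SVP in the gas phase that comes to -23.5 kcal/mol. After it stands a reaction energy in electronic energy between the separate, relaxed molecules of the two sides at M06-2X/def2-TZVP//B3LYP-D3(BJ)/def2-SVP in the gas phase that comes to -22.8 kcal/mol. The last entry is a reaction energy in electronic energy between the separate, relaxed molecules of the two sides at PBE0-D3(BJ)/def2-TZVP//B3LYP-D3(BJ)/def2-SVP in the gas phase that comes to -24.4 kcal/mol.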